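The groups on and next to the reacting atoms can be read from the drawn reaction, `C/[CH:2]=[CH:6]\[C:7](=[O:5])[N:9](C)N>>C[CH:2]([CH:6]=[C:7]=[O:5])[N:9](C)N`, with the reactant on the left and the product on the right. Steps of two public data sets, computed anew, with the same pattern of forming, breaking and order-changing bonds between the same elements make up its class.

The reactant is a hydrazide. C2 is an alkene carbon that bears a methyl group and one hydrogen. Its double-bond partner C6 bears one hydrogen and the carbonyl carbon C7, and the drawing places the methyl group and C7 on the same side of that double bond. C7 carries the carbonyl oxygen O5 through a double bond and is joined to N9 by a single bond. N9 bears a methyl group and an amino group, and it has no hydrogen of its own. Reactant and product are isomers, so one molecule gives one molecule and no atom enters or leaves.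

One bond forms and one breaks: N9-C2 forms, and N9-C7 breaks. The nitrogen with its two groups passes from the carbonyl carbon to the alkene carbon that bears the methyl group. Along the carbon chain, C6-C2 drops to a single bond, and C7-C6 rises to a double bond. At the saddle point, N9, C2, C6 and C7 form a ring of four atoms, and O5 stands outside it.

The product is a ketene: C7 now bears double bonds to C6 and to O5, and C2 is a saturated carbon with the methyl group, one hydrogen, N9 and C6 on it, drawn with no configuration.

The geometries come from B3LYP-D3(BJ)/def2-SVP; the barriers, electronic energies in the gas phase, count from the minimum at the reactant end of the path. 55.8 kcal/mol at B3LYP/def2-SVP, 54.9 kcal/mol at B3LYP-D3(BJ)/def2-SVP: this step's barrier moves by -0.9 kcal/mol between the two. Its class, 181 steps computed alike, has a median of -0.4 kcal/mol for that change, with eight of ten from -1.1 kcal/mol to +0.1 kcal/mol: this step lies inside that span. A small median move, -0.4 kcal/mol: what counts on a next step of this class computed alike is the allowance, 0.7 kcal/mol around the barrier at B3LYP/def2-SVP with the median added: it held in eight of ten or more of these steps. For this step too the sum came within the allowance: 55.4 kcal/mol, 0.5 kcal/mol from its barrier at B3LYP-D3(BJ)/def2-SVP; without the median added the miss is 0.9 kcal/mol; this step is one of the 181 steps counted.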